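I start with the drawing: `Clc1ccc([CH:9]=[N+:3]=[N-:8])cc1.COC(OC)[C:7]#[CH:4]>>COC(OC)[C:7]1=[CH:4][N:8]=[N:3][C@H:9]1c1ccc(Cl)cc1`. C9 carries one hydrogen and the para-chlorophenyl ring. N3 stands between C9 and the end nitrogen N8. C4 is the alkyne end with its hydrogen. C7 carries a carbon with two methoxy groups. I commit to the bonds now: C9-C7 forms and N8-C4 forms. C9-N3 drops to a single bond. C7-C4 is a triple bond on the left and a double bond on the right. The product holds a five-membered ring.

As drawn, from left to right, this step is a 1,3-dipolar cycloaddition of a diazo compound to an alkyne.

How high should the climb be? The forecaster reasoned that the chlorophenyl ring would stabilise the diazo compound and raise the barrier. It reasoned that C9 should still be a good nucleophilic end. The forecaster judged the acetal group a mild inductive pull, and it judged the alkyne a modest partner. It expected a further cost from placing C9 on C7, the substituted end. From these points one would expect a barrier of the usual size for this class. On the energy of the whole step, the forecaster reasoned that two pi bonds would be traded for two sigma bonds. It expected an exothermic step even with the hydrogen still on C9.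

Now I need an energy. The level is ωB97M-V/def2-TZVP//B3LYP-D3(BJ)/def2-SVP in the gas phase, the energies are given in electronic energy and a barrier is counted from the separated molecules, unless something else is named. The calculation finds a barrier of 14.1 kcal/mol in electronic energy above the separated molecules at ωB97M-V/def2-TZVP//B3LYP-D3(BJ)/def2-SVP in the gas phase. The blind forecast of 15.0 kcal/mol for the barrier in electronic energy above the separated molecules at ωB97M-V/def2-TZVP//B3LYP-D3(BJ)/def2-SVP in the gas phase turned out 0.9 kcal/mol too high, which counts as a hit.

Next I keep the structures and change the level. One set of structures, the saddle point and the minima on both sides as optimised at B3LYP-D3(BJ)/def2-SVP, gives a barrier in electronic energy above the separated molecules in the gas phase of 9.9 kcal/mol at B3LYP-D3(BJ)/def2-SVP, 13.2 kcal/mol at B3LYP-D3(BJ)/def2-TZVP, 13.1 kcal/mol at ωB97X-D/def2-SVP, 16.5 kcal/mol at ωB97X-D/def2-TZVP and 14.1 kcal/mol at ωB97M-V/def2-TZVP. I measure each change against the level of the geometry. From B3LYP-D3(BJ)/def2-SVP to B3LYP-D3(BJ)/def2-TZVP//B3LYP-D3(BJ)/def2-SVP the barrier, counted from the separated molecules, rises by 3.3 kcal/mol; both barriers are in electronic energy in the gas phase. Next, from B3LYP-D3(BJ)/def2-SVP to ωB97X-D/def2-SVP//B3LYP-D3(BJ)/def2-SVP the barrier, counted from the separated molecules, rises by 3.2 kcal/mol; both barriers are in electronic energy in the gas phase. Then from B3LYP-D3(BJ)/def2-SVP to ωB97X-D/def2-TZVP//B3LYP-D3(BJ)/def2-SVP the barrier, counted from the separated molecules, rises by 6.6 kcal/mol; both barriers are in electronic energy in the gas phase.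

The medium comes last. I take the continuum models one at a time. Going from the gas phase to a conductor-like polarizable continuum model of acetonitrile at B3LYP-D3(BJ)/def2-SVP, in electronic energy, raises the barrier, counted from the separated molecules, by 1.7 kcal/mol. Next, going from the gas phase to the SMD (solvation model based on density) continuum model of acetonitrile at B3LYP-D3(BJ)/def2-SVP, in electronic energy, raises the barrier, counted from the separated molecules, by 1.3 kcal/mol. I turn to the other solvent. Going from the gas phase to a conductor-like polarizable continuum model of toluene at B3LYP-D3(BJ)/def2-SVP, in electronic energy, moves the barrier, counted from the separated molecules, by 1.0 kcal/mol: the two values count as about the same. Finally, going from the gas phase to the SMD (solvation model based on density) continuum model of toluene at B3LYP-D3(BJ)/def2-SVP, in electronic energy, raises the barrier, counted from the separated molecules, by 1.1 kcal/mol.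

Where does the step lead? The path ends with a -49.5 kcal/mol reaction energy in electronic energy between the minima at the two ends of the path at ωB97M-V/def2-TZVP//B3LYP-D3(BJ)/def2-SVP in the gas phase. The step has a -44.6 kcal/mol reaction energy in electronic energy between the minima at the two ends of the path at B3LYP-D3(BJ)/def2-SVP in the gas phase. It also has a -57.1 kcal/mol reaction energy in electronic energy between the separate, relaxed molecules of the two sides at ωB97M-V/def2-TZVP//B3LYP-D3(BJ)/def2-SVP in the gas phase. On the reaction energy: the blind forecast of -45.0 kcal/mol for the reaction energy in electronic energy between the separate, relaxed molecules of the two sides at ωB97M-V/def2-TZVP//B3LYP-D3(BJ)/def2-SVP in the gas phase turned out 12.1 kcal/mol too high.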